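Start from the drawing: `CO[C:6]1=[C:9](Cl)[CH2:2][C:5](=O)[O:3][CH2:7]1>>CO[C:6]([C:9](Cl)=[CH2:2])=[CH2:7].O=[C:5]=[O:3]`. The left side is a six-membered ring with an ester built into it. C6 carries a methoxy group and C9 carries a chlorine, and these two atoms share the ring double bond. C5 is the ester carbon, with its carbonyl oxygen outside the ring and O3 inside it. C2 is a ring methylene between C9 and C5, and C7 is a ring methylene between C6 and O3. On the right side C2-C5 and C7-O3 break. C2-C9 and C6-C7 rise to double bonds, C9-C6 drops to a single bond, and O3-C5 rises to a double bond, so C5 leaves with both its oxygens as carbon dioxide. What stays behind is a diene with the methoxy group and the chlorine on its two inner carbons.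

The step drawn here, read from left to right, is a retro-hetero-Diels-Alder loss of carbon dioxide from a 3,6-dihydro-2-pyranone to a diene.

The forecaster reasoned that two strong sigma bonds must stretch at once while the carbon dioxide fragment bends toward linearity. It expected a high-temperature process, with the donating methoxy group helping a little. The forecaster judged that the new carbon-oxygen pi bond of carbon dioxide and the conjugated diene should nearly pay for the two lost sigma bonds. It expected the electronic reaction energy to be close to even and slightly downhill.

Now for the height of the climb. For the numbers that come next, unless something else is named, an energy here is an electronic energy at ωB97M-V/def2-TZVP on geometries from B3LYP-D3(BJ)/def2-SVP in the gas phase, and a barrier is counted from the reactant at its lowest located minimum. The calculation gives a 45.8 kcal/mol barrier in electronic energy above the reactant at its lowest located minimum at ωB97M-V/def2-TZVP//B3LYP-D3(BJ)/def2-SVP in the gas phase. On this saddle point, the blind forecast of 44.0 kcal/mol for the barrier in electronic energy above the reactant at its lowest located minimum at ωB97M-V/def2-TZVP//B3LYP-D3(BJ)/def2-SVP in the gas phase lies 1.8 kcal/mol under the calculated value and counts as a hit.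

Zero-point energy is the vibrational energy that a molecule keeps even in its lowest state. With that term in the count, the saddle point stands at a 43.3 kcal/mol barrier in electronic energy with zero-point energy above the reactant at its lowest located minimum at ωB97M-V/def2-TZVP//B3LYP-D3(BJ)/def2-SVP in the gas phase. Enthalpy comes next, with a 43.2 kcal/mol barrier in enthalpy above the reactant at its lowest located minimum at ωB97M-V/def2-TZVP//B3LYP-D3(BJ)/def2-SVP in the gas phase. The step then shows a 44.1 kcal/mol barrier in free energy (harmonic, 1 atm) above the reactant at its lowest located minimum at ωB97M-V/def2-TZVP//B3LYP-D3(BJ)/def2-SVP in the gas phase. The low modes get their own treatment in a 43.6 kcal/mol barrier in free energy (low modes after Grimme, 1 atm) above the reactant at its lowest located minimum at ωB97M-V/def2-TZVP//B3LYP-D3(BJ)/def2-SVP in the gas phase. On the other standard state the two free energies are a 44.1 kcal/mol barrier in free energy (harmonic, 1 M) above the reactant at its lowest located minimum at ωB97M-V/def2-TZVP//B3LYP-D3(BJ)/def2-SVP in the gas phase and a 43.6 kcal/mol barrier in free energy (low modes after Grimme, 1 M) above the reactant at its lowest located minimum at ωB97M-V/def2-TZVP//B3LYP-D3(BJ)/def2-SVP in the gas phase.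

The count can also start elsewhere. The minimum at the reactant end of the path serves as a zero of its own, and from it the calculation counts a 45.8 kcal/mol barrier in electronic energy above the minimum at the reactant end of the path at ωB97M-V/def2-TZVP//B3LYP-D3(BJ)/def2-SVP in the gas phase.

That leaves where the step leads. The path ends with a reaction energy of -4.2 kcal/mol in electronic energy between the minima at the two ends of the path at ωB97M-V/def2-TZVP//B3LYP-D3(BJ)/def2-SVP in the gas phase. The geometry method gives a reaction energy of -3.0 kcal/mol in electronic energy between the minima at the two ends of the path at B3LYP-D3(BJ)/def2-SVP in the gas phase. The two products show a reaction energy of -3.3 kcal/mol in electronic energy between the separate, relaxed molecules of the two sides at ωB97M-V/def2-TZVP//B3LYP-D3(BJ)/def2-SVP in the gas phase. The blind forecast of -3.0 kcal/mol for the reaction energy in electronic energy between the separate, relaxed molecules of the two sides at ωB97M-V/def2-TZVP//B3LYP-D3(BJ)/def2-SVP in the gas phase lies 0.3 kcal/mol over the calculated value and counts as a hit.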